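Let us start with what the drawing gives us. The diene `Cl[C:9]1=[CH:2]CC[CH:3]=[CH:7]1` is a six-membered carbocycle whose two double bonds are joined through C9-C7. The chlorine sits on C9, an inner carbon of the diene unit, next to the terminus C2. The other terminus, C3, has only ring carbons and a hydrogen around it, and the two termini are tied to each other by a bridge of two methylene groups. The partner `NC(=O)[CH:8]=[CH2:4]` is an alkene with the primary amide group on C8 and a plain methylene end at C4.

Now we connect the pieces. C2-C4 forms and C3-C8 forms, so the methylene end goes to the terminus beside the chlorinated carbon and the amide-bearing carbon goes to the opposite terminus. C2-C9 drops to a single bond, C7-C3 drops to a single bond, and C4-C8 drops to a single bond, while C9-C7 rises to a double bond. What we draw on the right is the bicyclic product `NC(=O)[C@H:8]1[C@@H:3]2CC[C@@H:2]([C:9](Cl)=[CH:7]2)[CH2:4]1`, with the chlorine still on an alkene carbon. At the saddle point the reacting atoms form a ring of six atoms, the approach is endo, and the diene is s-cis.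

Before any energy goes on the board we fix our convention: the level is B3LYP-D3(BJ)/def2-SVP in the gas phase and the energies are given in electronic energy, unless something else is named; a barrier is counted from the separated molecules. All structures, the saddle point and the minima on both sides, were optimised at that level, and every other level is a single point on those structures.

So here are the open questions. What does the barrier do when we keep these structures and go to another level? Which way is each shift, and by how much?

We take the shifts one level at a time. To begin, in electronic energy in the gas phase, the change from B3LYP-D3(BJ)/def2-SVP to PBE0-D3(BJ)/def2-TZVP//B3LYP-D3(BJ)/def2-SVP raises the barrier, counted from the separated molecules, by 1.8 kcal/mol. Turning to the next name on our board, in electronic energy in the gas phase, the change from B3LYP-D3(BJ)/def2-SVP to ωB97X-D/def2-SVP//B3LYP-D3(BJ)/def2-SVP raises the barrier, counted from the separated molecules, by 5.1 kcal/mol. With the remaining level, in electronic energy in the gas phase, the change from B3LYP-D3(BJ)/def2-SVP to ωB97X-D/6-311+G(d,p)//B3LYP-D3(BJ)/def2-SVP raises the barrier, counted from the separated molecules, by 7.4 kcal/mol.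

Now the barriers themselves, in the same order. As the starting point the optimisation level yields a barrier in electronic energy above the separated molecules at B3LYP-D3(BJ)/def2-SVP in the gas phase that comes to 10.2 kcal/mol. Next we write down a barrier in electronic energy above the separated molecules at PBE0-D3(BJ)/def2-TZVP//B3LYP-D3(BJ)/def2-SVP in the gas phase that comes to 12.0 kcal/mol. Below it goes a barrier in electronic energy above the separated molecules at ωB97X-D/def2-SVP//B3LYP-D3(BJ)/def2-SVP in the gas phase that comes to 15.3 kcal/mol. The closing entry of this column is a barrier in electronic energy above the separated molecules at ωB97X-D/6-311+G(d,p)//B3LYP-D3(BJ)/def2-SVP in the gas phase that comes to 17.6 kcal/mol.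

How do the two sides of the equation compare in energy at each of these levels? For the optimisation level the calculation finds a reaction energy of -38.3 kcal/mol in electronic energy between the separate, relaxed molecules of the two sides at B3LYP-D3(BJ)/def2-SVP in the gas phase. Beside it we put a reaction energy of -42.5 kcal/mol in electronic energy between the separate, relaxed molecules of the two sides at PBE0-D3(BJ)/def2-TZVP//B3LYP-D3(BJ)/def2-SVP in the gas phase. Then comes a reaction energy of -45.2 kcal/mol in electronic energy between the separate, relaxed molecules of the two sides at ωB97X-D/def2-SVP//B3LYP-D3(BJ)/def2-SVP in the gas phase. The board is complete with a reaction energy of -40.4 kcal/mol in electronic energy between the separate, relaxed molecules of the two sides at ωB97X-D/6-311+G(d,p)//B3LYP-D3(BJ)/def2-SVP in the gas phase.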